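`c1[c:3]([C:6](=[O:2])[N:5]2[CH2:1]c3c(cccc3[CH2:4]2)F)cc(cc1N(CCC(C)C)C(CCl)=O)C(F)(F)F`

Next to the moving part sit, on the carbon side, O2 and the aromatic ring joined through C3, and, on the nitrogen side, the methylenes C1 and C4, which tie N5 into a five-membered ring fused to a fluorinated benzene ring. The molecule is this: `c1[c:3]([C:6](=[O:2])[N:5]2[CH2:1]c3c(cccc3[CH2:4]2)F)cc(cc1N(CCC(C)C)C(CCl)=O)C(F)(F)F` The moving part is C6-N5, the bond between the carbonyl carbon and the ring nitrogen. No bond forms or breaks: this is a rotation around the bond from carbon to nitrogen in a tertiary amide. The aromatic ring at C3 also carries a trifluoromethyl group and an acylated nitrogen bearing isopentyl and chloroacetyl groups. Behind the geometries and energies stands a neural network potential, OrbMol v2.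

The forecaster was given the drawing, the type of step and a note on the start, and no number. It reasoned that the motion swapped which methylene sat beside O2, and that the two forms ought to lie almost level, with the fluorine on the fused benzene ring too far from the carbonyl to bias them more than weakly. It took the barrier to come mostly from losing the donation of the nitrogen lone pair into the carbonyl. The aryl group on C6 counted against this by competing with N5 for the carbonyl and by crowding the planar form as it twisted, while its electron-poor character, from the trifluoromethyl group and the acylated nitrogen, gave part of the demand back. The tied-back ring kept crowding down and overlap good, which held the barrier somewhat above that of open dialkyl benzamides, though a benzylic nitrogen was a weaker donor and pulled the other way, and with nothing around the molecule to stabilise the polar planar form it settled on a figure. At the saddle point it pictured the nitrogen turning pyramidal and C6-N5 becoming essentially a single bond between an acyl carbon and an amine nitrogen.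

OrbMol v2 mimics ωB97M-V with def2-TZVPD. How high does the barrier lie? The scale is gas-phase electronic energy, from the starting form, if nothing else is said. The path passes over a barrier of 14.4 kcal/mol in electronic energy and a barrier of 14.4 kcal/mol in free energy (298 K, one atmosphere, low modes after Grimme). The path started from a single initial conformer. The guess of 15.0 kcal/mol for the barrier in electronic energy proved 0.6 kcal/mol too high. End minus start comes to 0.2 kcal/mol in electronic energy, and the two count as level. In free energy at 298 K, the end minus the start is 0.1 kcal/mol.

Which methylene sits beside O2 at each stage? In the first minimum C4 stands on the side of O2, and in the second minimum C1 does. At the transition state C4 and C1 straddle the carbonyl plane and lean toward O2. The torsion angle O2-C6-N5-C4 is about -5° in the first minimum, 59° at the saddle point and about 165° in the second minimum. The torsion O2-C6-N5-C1 is about -165° in the first minimum, -65° in the transition structure and about 5° in the second minimum.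

What happens along the axis? At the transition state C6-N5 is 1.43 Å; it is 1.36 Å in the first minimum and 1.35 Å in the second minimum. The guess of 1.45 Å for the axis at the transition state lay 0.02 Å too long. The angle sum at N5 is 357° in the first minimum, about 335° in the transition structure and 357° in the second minimum. C6-C3 is 1.50 Å in the first minimum, 1.49 Å at the saddle point and 1.50 Å in the second minimum. At the saddle point C6-O2 stands at 1.21 Å; it is 1.22 Å in the first minimum and 1.22 Å in the second minimum. C3-C6 turns as well on the way. Just one of the two paths over the top was followed.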